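Read from the drawing `C[C@H:6]1[CH:3]=[C:1](C2CCC2)[CH2:8][S:5]1(=O)=O>>C/[CH:6]=[CH:3]/[C:1](C1CCC1)=[CH2:8].O=[S:5]=O`, a methyl group and one hydrogen sit on C6, which is bonded to S5, and a cyclobutyl group sits on C1, which is bonded to C8. As drawn, from left to right, this step is a cheletropic loss of sulfur dioxide from a 3-sulfolene to a diene. The reactant `C[C@H:6]1[CH:3]=[C:1](C2CCC2)[CH2:8][S:5]1(=O)=O` is a five-membered ring of four carbons and one sulfur. S5 carries two doubly bonded oxygen atoms and has C6 and C8 as its ring neighbours. C8 is a methylene carbon, and C3, which bears one hydrogen, is joined to C1 by the double bond of the ring. On the product side stand two separate molecules. The diene `[CH2:8]=[C:1](/[CH:3]=[CH:6]/C)C1CCC1` is an open chain running from the methyl group through C6, C3 and C1 to C8, now a terminal methylene end, and its C6-C3 double bond is drawn trans. C6, a stereocentre in the reactant, is a doubly bonded carbon in the diene. The other molecule, `O=[S:5]=O`, is sulfur dioxide, made up of S5 and its two oxygen atoms. The bonds C6-S5 and C8-S5 break. C6-C3 rises to a double bond, C1-C8 rises to a double bond, and C3-C1 drops to a single bond. Between atoms unbonded in the reactant, no bond forms. Electronic energies in the gas phase are used throughout; the geometries come from B3LYP-D3(BJ)/def2-SVP and stay the same at both levels; each reaction energy is taken between the separate, relaxed molecules of the two sides. From B3LYP/def2-SVP to B3LYP-D3(BJ)/def2-SVP this step's reaction energy goes from 2.4 kcal/mol to 10.0 kcal/mol; the shift is +7.6 kcal/mol. In this class, with 493 steps counted, the same change of level shifts the reaction energy by +7.6 kcal/mol in the median, by +6.3 kcal/mol to +10.1 kcal/mol in eight of ten; this step is among those counted and lies inside that span. On a further step of the class, add 7.6 kcal/mol to the value at B3LYP/def2-SVP, and the result estimates that step's reaction energy at B3LYP-D3(BJ)/def2-SVP, with a margin of 2.5 kcal/mol (how far that span reaches from its median); such a margin covers the move from one level to the other and says nothing of the error left at the second. Worked on this step, 2.4 kcal/mol plus 7.6 kcal/mol makes 10.0 kcal/mol: the value at B3LYP-D3(BJ)/def2-SVP, to the tenth. This step's reaction energy is better taken from ωB97M-V/def2-TZVP, which on the same geometries gives +18.8 kcal/mol.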